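`c1o[c:3]([CH2:9]NCCOc2cc(C(=O)N)cc3c2cccc3)cc1.O=C1[N:7]([O:4])C(c2ccccc12)=O`

The substrate carries a methylene carbon, C9, bonded to a secondary amine nitrogen and, through C3, to a furan ring. The phthalimide oxyl carries O4 on N7, the imide nitrogen between two carbonyl groups. The reaction as drawn is `c1o[c:3]([CH2:9]NCCOc2cc(C(=O)N)cc3c2cccc3)cc1.O=C1[N:7]([O:4])C(c2ccccc12)=O>>c1c[c:3]([CH:9]NCCOc2cc(cc3c2cccc3)C(N)=O)oc1.c1c2c(ccc1)C([N:7]([OH:4])C2=O)=O`.

Which bonds change as drawn? The C9-H9 bond breaks, and the H9-O4 bond forms. As drawn, the step is a hydrogen atom transfer to the phthalimide N-oxyl radical.

What would one expect from these neighbours? The forecaster had the structures, the changing bonds, the method and the questions, and no number. The forecaster reasoned that the amine lone pair and the furan ring should both stabilise a radical at C9, and that the carbon-hydrogen bond there should be unusually weak. It reasoned that the imide carbonyl groups should make O4 electron-poor, and that C9 should be electron-rich. The forecaster expected charge transfer toward the oxyl to help at the transition state. Against this, the forecaster expected binding between the partners to be partly lost, and it expected some intrinsic barrier to remain. The forecaster judged the step exothermic, so it expected a somewhat early transition state. It pictured C9-H9 as moderately stretched, and it expected H9-O4 to stay a little longer.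

How long are the two bonds in the three structures? The reactant has C9-H9 measuring 1.10 Å at the path's start, and the product has H9-O4 at 0.97 Å at the path's end. The saddle point shows 1.35 Å for H9-O4 and 1.27 Å for C9-H9. The guess of 1.29 Å for H9-O4 ended up 0.06 Å too short. For the carbon side, the forecast of 1.25 Å for C9-H9 lay 0.02 Å too short.

What do the neighbouring bonds show? The link to the furan ring has C9-C3 of length 1.49 Å at the start of the path, a C9-C3 distance of 1.47 Å at the saddle and a C9-C3 distance of 1.39 Å at the path's product end. Inside the oxyl partner the computation gives N7-O4 of length 1.25 Å at the start of the path, an N7-O4 distance of 1.32 Å at the saddle point and an N7-O4 distance of 1.36 Å in the path's last minimum.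

How high is the barrier? Here the energies come in, and gas-phase electronic energy is meant, counted from the two partners' complex. The neural network potential OrbMol v2 produced energies and coordinates. The potential was built to copy ωB97M-V/def2-TZVPD. Every electronic energy holds a correction from a small network trained on like steps at the potential's target DFT level. This step has a barrier that comes to 17.3 kcal/mol. The blind forecast of 9.0 kcal/mol for the barrier proved 8.3 kcal/mol too low. One arrangement and conformer of the partners was followed, and a lower one is not ruled out.

Where does the step finish? The calculation closes it with a -6.9 kcal/mol reaction energy, between the two end minima, where the products lie together as one complex. The electronic energies hold no zero-point energy, while a hydrogen moves in this step.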